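`C[C:9](C)=[O+:5][O-:1].COC(=O)C1([SH:2])CC1`

Question: what stands at the reacting atoms of this step, which bonds are new on the product side, and which are gone? Two methyl groups sit on C9 of `C[C:9](C)=[O+:5][O-:1]`, a three-atom chain in which C9 is drawn doubly bonded to O5, O5 carries a formal positive charge, and the terminal O1 carries a formal negative charge. The second molecule, `COC(=O)C1([SH:2])CC1`, has S2 on a carbon of a three-membered ring, and that same ring carbon also bears a methyl ester group; H2 is the one hydrogen on S2. The product side is a single molecule, `COC(=O)C1([S:2][C:9](C)(C)[O:5][OH:1])CC1`. As drawn, from left to right, this step is an addition of the S-H bond of a single thiol molecule across a carbonyl oxide, computed in the gas phase. On the product side, C9-S2 is a new bond, and O1-H2 is a new bond. S2-H2 is gone: H2 passes from S2 to O1. C9-O5 drops to a single bond. C9 now carries four single bonds, to its two methyl groups, to O5 and to S2, and neither O5 nor O1 bears a formal charge on this side. A new chain runs from the ring carbon through S2, C9, O5 and O1 to H2. By reaction energy is meant the difference between the separate, relaxed molecules of the two sides; one set of geometries, optimised at B3LYP-D3(BJ)/def2-SVP, serves both levels; all energies are electronic energies in the gas phase. This step's reaction energy is -46.4 kcal/mol at B3LYP-D3(BJ)/def2-SVP and -40.1 kcal/mol at B3LYP-D3(BJ)/def2-TZVP; the shift is +6.3 kcal/mol. Among the 92 steps counted for this class, shifts run from +5.2 kcal/mol to +7.4 kcal/mol in eight cases of ten, with a median of +6.0 kcal/mol; this step, one of those counted, lies inside that span. For a further step of this class, add 6.0 kcal/mol to the value at B3LYP-D3(BJ)/def2-SVP, and the result estimates that step's reaction energy at B3LYP-D3(BJ)/def2-TZVP, with a margin of 1.4 kcal/mol, that span's farthest reach from its median; that margin is on the change of level alone. For this step the rule yields -46.4 kcal/mol plus 6.0 kcal/mol, that is -40.4 kcal/mol; at B3LYP-D3(BJ)/def2-TZVP the calculation gives -40.1 kcal/mol; the difference, 0.3 kcal/mol, is inside the margin; taken over unchanged, the value at B3LYP-D3(BJ)/def2-SVP would lie 6.3 kcal/mol from the one at B3LYP-D3(BJ)/def2-TZVP.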